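Take the reaction as drawn and look first at what sits on the atoms that react: `[H]/N=[CH:3]/[N:5](C)/[CH:1]=[CH:6]\O>>[H]/N=[CH:3]/[CH:6](O)/[CH:1]=[N:5]/C`. Start with N5. It carries a methyl group and has two further neighbours, C1 and C3. C3 bears one hydrogen and is doubly bonded to a nitrogen that carries a hydrogen of its own. C1 is doubly bonded to C6, and C6 carries a hydroxyl group.

Now read the right-hand side. What has moved? C3 has left N5 and sits on C6, and its double bond to nitrogen is still there. N5 keeps its methyl group and is now doubly bonded to C1. C6 keeps its hydroxyl group.

So which bonds change? C3-C6 forms and N5-C3 breaks. N5-C1 rises to a double bond, and C1-C6 drops to a single bond. Which atoms take part? C3, N5, C1 and C6 are the reacting atoms, and at the transition state they form a ring of four atoms. You can picture C3 travelling from N5 to C6 across C1.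

What would you expect from the structures alone? Here is a blind forecast. The forecaster reasoned, mistakenly, that the hydroxyl group on C6 would make that carbon strongly electron rich (that group in fact donates π density to the far carbon, C1, and it is N5 that donates to C6). It reasoned that C3 with its double bond to nitrogen would be electrophilic. The natural motion should then be a polar one with C6 attacking C3 while N5-C3 was still intact. Only once C3-C6 was substantially formed should N5-C3 lengthen and cleave. The forecaster concluded that C3-C6 should change earlier along the path. It expected a path in two stages with bond formation first and bond cleavage second. The transition state should balance a partly made C3-C6 against an N5-C3 that was only starting to stretch. The forecaster judged that this balance would place the transition state in the middle between reactant and product. The forecaster thought that the four-centre geometry and the partly stabilized charges would decide the height of the barrier.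

Now walk the path from the reactant end and keep your eye on C3, the atom in motion. Two conventions come first. What follows is electronic energy at B3LYP-D3(BJ)/def2-SVP in the gas phase wherever nothing else is named, with each barrier counted from the minimum at the reactant end of the path. By bond order is meant the Wiberg bond order in the IAO basis, by charge the IAO charge.

How far is C3 from C6 near the start of the stretch, and what bond order does N5-C3 carry there? 1% into the stretch of the path in which the bonds change, the electronic energy at B3LYP-D3(BJ)/def2-SVP in the gas phase stands at 21.1 kcal/mol above the minimum at the reactant end of the path; C3-C6 is 2.52 Å long (bond order 0.05), N5-C3 is 1.40 Å long (1.07).

Where does the transition state lie? The transition state comes at 40% of the stretch of the path in which the bonds change. Look again at C3-C6 and N5-C3 at that point. 40% into the stretch of the path in which the bonds change, the electronic energy at B3LYP-D3(BJ)/def2-SVP in the gas phase stands at 58.6 kcal/mol above the minimum at the reactant end of the path; C3-C6 is 1.89 Å long (bond order 0.56), N5-C3 is 1.50 Å long (0.87). At 40% of that stretch the path is not yet at its end: the energy there lies 52.0 kcal/mol above the minimum at the product end of the path. The step has a reaction energy in electronic energy between the minima at the two ends of the path at B3LYP-D3(BJ)/def2-SVP in the gas phase that comes to 6.6 kcal/mol.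

How high is this saddle point? The climb comes out as a 58.6 kcal/mol barrier in electronic energy above the minimum at the reactant end of the path at B3LYP-D3(BJ)/def2-SVP in the gas phase. Beside it stands a 58.6 kcal/mol barrier in electronic energy above the minimum at the reactant end of the path at ωB97M-V/def2-TZVP//B3LYP-D3(BJ)/def2-SVP in the gas phase. On the height of the climb, the blind forecast of 32.0 kcal/mol for the barrier in electronic energy above the minimum at the reactant end of the path at B3LYP-D3(BJ)/def2-SVP in the gas phase came out 26.6 kcal/mol too low. As for the place of the saddle point, the blind forecast that the transition state would be central holds: judged by how far the bond changes have come, the transition state is central.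

Do the two bonds change together or one after the other? C3-C6 is further along than N5-C3 at the transition state. C3-C6 is half changed at 38% of the stretch of the path in which the bonds change, and N5-C3 is half changed at 61% of that stretch. The blind forecast that C3-C6 would change before N5-C3 along the path holds: along the path N5-C3 lags behind C3-C6.

Now the shape of the path. The forecast that the path would run in two stages does not hold: the path has a single stage.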